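On seeing `CO[c:2]1ncc(-c2nc(S(=O)(=O)c3cccc(Cl)c3)nc3ccsc23)[cH:4][cH:5]1.F[C:3](F)F>>CO[C:2]1=NC=C(c2nc(S(=O)(=O)c3cccc(Cl)c3)nc3ccsc23)[CH:4][C@@H:5]1[C:3](F)(F)F`, the forecaster thought of a strongly electrophilic and very reactive radical attacking a ring carbon. Read left to right, the step is an addition of a small carbon radical to a carbon of a six-membered aromatic ring.

The substrate is a pyridine ring with a methoxy group on C2, which stands between the ring nitrogen and C5. C4 and C5 each carry one hydrogen. The trifluoromethyl radical brings in C3. One bond forms, C5-C3, and none breaks as drawn. In the product C5 carries both the hydrogen and the trifluoromethyl group, and C2 is drawn with a double bond to the ring nitrogen.

The forecaster reasoned that the methoxy group would feed electron density to C5 and suit the polarity of the radical. It thought the ring nitrogen and the fused pyrimidine with its sulfonyl group would work against this by pulling electron density out of the ring. The forecaster mistakenly expected that substituent to help spread the unpaired electron in the new radical, though the group sits meta to C5 and the electron spreads over the carbons ortho and para to C5. It assumed the approach would be easy with only a hydrogen on the attacked carbon. The forecaster expected the electronic part of the climb to be slight. It pictured a transition state resembling the reactants, with the ring and the radical changed only slightly. It reasoned that C5-C3 would stay long there. The forecaster also argued that joining two molecules into one would cost translational and rotational entropy, and it expected this cost to add heavily to the free-energy barrier.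

From here on, the zero is the separated molecules, the scale gas-phase free energy (298 K, 1 atm, low modes after Grimme), where nothing else is named. The source of geometries and energies is the neural network potential OrbMol v2.

For the addition at C5 the calculation gives a barrier of 13.9 kcal/mol. The blind forecast of 11.5 kcal/mol for the barrier came out 2.4 kcal/mol too low. The step as a whole carries a reaction energy of -13.1 kcal/mol between the separate, relaxed molecules of the two sides. Only one starting conformer was followed.

Now to the geometry around the attacked carbon. The reactant has C5-C4 measuring 1.37 Å at the reactant end of the path and C2-C5 measuring 1.40 Å at the reactant end of the path. The transition state shows C5-C4 measuring 1.39 Å at the transition state and C2-C5 measuring 1.42 Å at the transition state. The optimised product has C5-C4 measuring 1.50 Å at the product end of the path, C2-C5 measuring 1.51 Å at the product end of the path and C5-C3 measuring 1.54 Å at the product end of the path. For the new bond at the saddle point, the calculation has C5-C3 measuring 2.25 Å at the transition state. The forecast of 2.32 Å for C5-C3 came out 0.07 Å too long. The potential's training target was ωB97M-V/def2-TZVPD, which it reproduces approximately. To match DFT on steps of this kind, the energy of the separated reactants was raised by four tenths of a kcal/mol.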